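`O=C[c:1]1[cH:9][cH:8]o[cH:5]1.c1coc([CH:7]=[O:6])n1`

An aldehyde group sits on C1 of the furan ring in `O=C[c:1]1[cH:9][cH:8]o[cH:5]1`. Its neighbour C5 is bonded to the ring oxygen, and so is C8, at the other end of the carbon chain of the ring. In `c1coc([CH:7]=[O:6])n1` the aldehyde carbon C7 carries an oxazole ring, joined through the ring carbon that stands between oxygen and nitrogen.

The step as drawn is `O=C[c:1]1[cH:9][cH:8]o[cH:5]1.c1coc([CH:7]=[O:6])n1>>O=C[C:1]1=[CH:9][C@H:8]2O[C@@H:5]1[O:6][C@@H:7]2c1ncco1`. The two new bonds are C8-C7 and C5-O6. C7-O6 drops to a single bond, C9-C1 rises to a double bond, and C8-C9 and C1-C5 drop to single bonds. At the transition state the reacting atoms form a ring of six atoms, and the shape is exo.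

The step drawn here, read from left to right, is a hetero-Diels-Alder reaction of a diene with a heterodienophile.

How high is the saddle point on this path, and what does the word barrier stand for when one saddle point carries several numbers? A convention comes first: here the level is ωB97M-V/def2-TZVP//B3LYP-D3(BJ)/def2-SVP in the gas phase, energies are told in electronic energy and a barrier is measured from the separated molecules, save where something else is named. The calculation finds a barrier that comes to 24.3 kcal/mol in electronic energy above the separated molecules at ωB97M-V/def2-TZVP//B3LYP-D3(BJ)/def2-SVP in the gas phase.

What happens to this number from one kind of energy to the next? Zero-point energy is the vibrational energy that a molecule keeps even in its lowest state. The step then shows a barrier that comes to 25.6 kcal/mol in electronic energy with zero-point energy above the separated molecules at ωB97M-V/def2-TZVP//B3LYP-D3(BJ)/def2-SVP in the gas phase. Enthalpy comes next, with a barrier that comes to 25.0 kcal/mol in enthalpy above the separated molecules at ωB97M-V/def2-TZVP//B3LYP-D3(BJ)/def2-SVP in the gas phase.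

And the free energy? Its harmonic form brings a barrier that comes to 38.4 kcal/mol in free energy (harmonic, 1 atm) above the separated molecules at ωB97M-V/def2-TZVP//B3LYP-D3(BJ)/def2-SVP in the gas phase. With the low modes treated after Grimme, the step has a barrier that comes to 39.4 kcal/mol in free energy (low modes after Grimme, 1 atm) above the separated molecules at ωB97M-V/def2-TZVP//B3LYP-D3(BJ)/def2-SVP in the gas phase.

What does the standard state do? Its change leads to a barrier that comes to 36.6 kcal/mol in free energy (harmonic, 1 M) above the separated molecules at ωB97M-V/def2-TZVP//B3LYP-D3(BJ)/def2-SVP in the gas phase. The low modes after Grimme in that state leave a barrier that comes to 37.5 kcal/mol in free energy (low modes after Grimme, 1 M) above the separated molecules at ωB97M-V/def2-TZVP//B3LYP-D3(BJ)/def2-SVP in the gas phase.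

From where is the count taken? Up to here the zero has been the separated molecules, yet the two partners also form a complex, the minimum at the reactant end of the path. Counted from the complex of the two partners the barrier in electronic energy at B3LYP-D3(BJ)/def2-SVP in the gas phase is 6.8 kcal/mol higher than counted from the separated molecules. Keep basis-set superposition in mind: with a double-zeta basis, partners that sit close use each other's basis functions, so the complex and the saddle point both come out a few kcal/mol too low relative to the separated molecules.

What does the complex give as a zero for the barriers named so far? From there the step shows a barrier that comes to 29.4 kcal/mol in electronic energy above the complex of the two partners at ωB97M-V/def2-TZVP//B3LYP-D3(BJ)/def2-SVP in the gas phase. Beside it stands a barrier that comes to 33.5 kcal/mol in free energy (harmonic, 1 M) above the complex of the two partners at ωB97M-V/def2-TZVP//B3LYP-D3(BJ)/def2-SVP in the gas phase.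

Where does the step lead, once both new bonds stand in the product? The step has a reaction energy that comes to 16.6 kcal/mol in electronic energy between the minima at the two ends of the path at B3LYP-D3(BJ)/def2-SVP in the gas phase. It also has a reaction energy that comes to 9.2 kcal/mol in electronic energy between the minima at the two ends of the path at ωB97M-V/def2-TZVP//B3LYP-D3(BJ)/def2-SVP in the gas phase.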